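In `c1cc([C:7]([S:1][CH2:3][CH:4]=[CH2:9])=[CH2:2])ccn1` the sulfur S1 links two unsaturated fragments. On one side stands the allyl group, made of the methylene C3, the methine C4 and the terminal methylene C9. On the other side stands C7, which carries the pyridyl ring and the terminal methylene C2. The product `c1cc([C:7](=[S:1])[CH2:2][CH2:9][CH:4]=[CH2:3])ccn1` is a thioketone in which C7 still bears the pyridyl ring. Comparing the two drawings, C2-C9 forms and S1-C3 breaks. C7-S1 rises to a double bond and C2-C7 drops to a single bond. In the allyl part, C3-C4 rises to a double bond and C4-C9 drops to a single bond. The reacting atoms S1, C7, C2, C9, C4 and C3 form a ring of six atoms at the transition state, and its shape is a boat.

What would one expect from the structures alone? The forecaster reasoned that the bond from sulfur to the allyl carbon is long and weak, so its cleavage should run ahead of the closure between the two terminal carbons. The forecaster thought that the new carbon-sulfur double bond is not very strong, so the energy released should be small and the transition state should sit near the middle of the path. It reasoned that both bonds would be partly changed there and that the path would pass through no intermediate. For the barrier, the forecaster assumed a typical value for this kind of rearrangement. It reasoned that the boat shape would add a penalty and that the pyridyl group on C7 would take something off again.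

Two conventions come before the numbers: by bond order is meant the Wiberg bond order in the IAO basis, by charge the IAO charge. Further, energies are given in electronic energy at B3LYP-D3(BJ)/def2-SVP in the gas phase, unless something else is named, and a barrier is counted from the minimum at the reactant end of the path.

The path is followed from the reactant end, with the two terminal carbons and the sulfur-allyl link as the things to watch. In the calculation, 26% into the stretch of the path in which the bonds change, the electronic energy at B3LYP-D3(BJ)/def2-SVP in the gas phase stands at 16.3 kcal/mol above the minimum at the reactant end of the path; C2-C9 is 2.53 Å long (bond order 0.11), S1-C3 is 2.16 Å long (0.73). The next question is where the top of the profile lies and how high it is. The location comes out as follows: the transition state lies at 51% of the stretch of the path in which the bonds change. On that location, the blind forecast that the transition state would be central holds: judged by how far the bond changes have come, the transition state is central. The computed profile has a barrier of 22.3 kcal/mol in electronic energy above the minimum at the reactant end of the path at B3LYP-D3(BJ)/def2-SVP in the gas phase. A single-point energy on the same geometries yields a barrier of 30.0 kcal/mol in electronic energy above the minimum at the reactant end of the path at ωB97M-V/def2-TZVP//B3LYP-D3(BJ)/def2-SVP in the gas phase. Regarding the height of the climb, the blind forecast of 29.0 kcal/mol for the barrier in electronic energy above the minimum at the reactant end of the path at B3LYP-D3(BJ)/def2-SVP in the gas phase was 6.7 kcal/mol too high.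

Do the two bonds change one after the other? For the forming bond, C2-C9 reaches half of its change at 57% of the stretch of the path in which the bonds change. For the breaking bond, S1-C3 reaches half of its change at 47% of that stretch. As for the sequence, the blind forecast that S1-C3 would change before C2-C9 along the path has the numbers leaning for it: they put S1-C3 ahead, though not by enough on every measure for a firm call.

What remains is the descent toward the thioketone, where the same two distances are worth a look close to the product end. There, 97% into the stretch of the path in which the bonds change, the electronic energy at B3LYP-D3(BJ)/def2-SVP in the gas phase stands at 5.2 kcal/mol above the minimum at the reactant end of the path; C2-C9 is 1.61 Å long (bond order 0.92), S1-C3 is 2.81 Å long (0.05). The blind forecast that the path would run in one stage holds: the path runs in one stage.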